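A: The first reaction is `O[C:6](O)=[CH2:3].O=[C:10](O)[CH3:9]>>O=[C:10](O)[CH2:3][C:6](O)(O)[CH3:9]`, and the second reaction is `NC(=O)CC[CH:2]=[O:7].O[CH3:11]>>NC(=O)CC[CH:2]([OH:7])[CH2:11]O`.

B: Start with the drawing that holds C6. Name the groups on that carbon.

A: C6 carries two hydroxyl groups and a double bond to the methylene carbon C3. That is an alkene with both hydroxyl groups on one end. Its partner is a carboxylic acid, with the methyl carbon C9 attached to the carboxyl carbon C10.

B: Now the bond between C9 and C10. Tell me what happens to it.

A: C9-C10 breaks. The methyl carbon C9 goes over to C6, where C6-C9 forms. The carboxyl carbon C10 goes over to the methylene end, where C3-C10 forms. C6-C3 drops to a single bond. That makes two bonds that form and one that breaks, all among the same four carbons. At the transition state the reacting atoms form a ring of four atoms: C3, C6, C9 and C10.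

B: Check the hydrogens on C3 and C9.

A: C3 has two hydrogens on both sides of the arrow, and C9 has three. The hydroxyl groups on C6 stay on C6, and the carboxyl group keeps both of its oxygens.

B: Describe C6 in the product, then C10.

A: C6 has gone from three neighbours to four: two hydroxyl groups, the methyl carbon C9 and the methylene carbon C3, all on single bonds. C10 still has three neighbours, with C3 in the place of C9. What is new at the end is a chain of four carbons in a row, C9, C6, C3 and C10, with the carboxyl group at one end and the carbon holding two hydroxyl groups inside the chain. Each barrier is counted from the separated molecules; all stand at ωB97M-V/def2-TZVP on geometries from B3LYP-D3(BJ)/def2-SVP in the gas phase. Temperature 298.15 K; zero-point and thermal terms from a frequency calculation at B3LYP-D3(BJ)/def2-SVP. The first reaction's barrier in kcal/mol: electronic energy 76.0; with zero-point energy 76.0; enthalpy 75.1; free energy (harmonic, 1 atm) 89.3; free energy (low modes after Grimme, 1 M) 87.3.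

B: On to the second reaction. Name the group that ends in C2, and the group at the other end of that chain.

A: C2 is an aldehyde carbon, double-bonded to O7. The other end of the chain is a primary amide group, and two methylene groups lie between the amide carbon and C2. The partner is methanol: C11 carries a hydroxyl group and three hydrogens, one of them named H11.

B: H11 is the atom to watch. What becomes of C11-H11?

A: C11-H11 breaks. H11 goes to the aldehyde oxygen, where O7-H11 forms, and the carbon C11 goes to the aldehyde carbon, where C2-C11 forms. C2-O7 drops to a single bond. At the transition state the reacting atoms form a ring of four atoms: C2, O7, H11 and C11.

B: The amide group stands apart from all of that. Describe C2 in the product.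

A: C2 has gone from three neighbours to four: the hydroxyl group made of O7 and the former H11, the carbon C11, its own hydrogen and the chain. C11 keeps the hydroxyl group it came with and is now a methylene carbon of the chain, with a carbon in the place of H11. The product has two hydroxyl groups on neighbouring carbons, and the amide group at the other end of the chain is as drawn at the start. The barrier of the second reaction, kind by kind, in kcal/mol: 74.8 (electronic energy), 73.9 (with zero-point energy), 73.1 (enthalpy), 85.2 (free energy, harmonic, 1 atm), 83.9 (free energy, low modes after Grimme, 1 M). From 1 atm to 1 M both free-energy barriers fall by 1.9 kcal/mol at 298.15 K (RT ln 24.46): in each reaction two molecules become one saddle point. What is left of the last step once the standard state is set aside, about -0.1 in the first reaction and about +0.7 kcal/mol in the second, is the low modes' treatment after Grimme.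

B: Set the two drawings side by side and name the carbon-carbon bonds that change.

A: In the alkene drawing C6-C9 forms and C3-C10 forms. C9-C10 breaks. All three join carbon to carbon. In the aldehyde drawing C2-C11 is the one new carbon-carbon bond, and the other two bonds on the list of forming and breaking go to H11.

B: Now the atoms of each four-membered ring.

A: The ring in the alkene drawing is made of four carbons. The ring in the aldehyde drawing is made of two carbons, one oxygen and one hydrogen. In the aldehyde drawing H11 passes from C11 to O7, and in the alkene drawing every labelled atom is a carbon. In the second reaction a hydrogen is among the atoms whose bonds form or break, in the first reaction none is; both start from two molecules and end as one; the two are paired because their electronic barriers lie within 5.0 kcal/mol, their heavy atoms within three, they share no molecule and are not of one class. The first reaction's barrier is the higher in both: by 1.2 kcal/mol in electronic energy and by 3.4 kcal/mol in free energy (low modes after Grimme, 1 M), a gap wider by 2.2 kcal/mol. Step by step, the first reaction's barrier less the second's changes by +0.9 with zero-point energy, by -0.1 on the way to enthalpy, by +2.1 on the way to free energy and by -0.7 kcal/mol in the last step; a plus raises the first reaction's barrier against the second's. No other step moves the gap as far as the step to free energy does; that step leads in 42 of every 100 pairs of this kind (a hydrogen at the changing bonds in one reaction alone; both from two molecules to one) chosen as this one is, computed alike, in which one step leads at all; the parts of the step to free energy and of the last step have opposite signs. Going from enthalpy to free energy (harmonic, 1 atm) moves the first reaction's barrier by +14.2 and the second reaction's by +12.1 kcal/mol: the first reaction's step is the higher by 2.1 kcal/mol. Of the first reaction's step of +14.2 kcal/mol from enthalpy to free energy (harmonic, 1 atm), translation gives +10.8, rotation +5.8, the vibrations -2.4 kcal/mol. The second reaction: translation +10.6, rotation +5.1, vibrations -3.6 kcal/mol: together the step of +12.1 kcal/mol from enthalpy to free energy (harmonic, 1 atm). The gap between the two steps comes from the vibrations, 1.2 kcal/mol, and, the same way, from the motion of whole molecules (translation and rotation), 0.9 kcal/mol; the larger of the two differences comes from the vibrations in 17 of 100 pairs of this kind in which this step leads. As in 67 of 100 pairs of this kind, the reaction with a hydrogen among the atoms whose bonds form or break has the lower zero-point step; this share is counted over all pairs of the kind, and asks only which zero-point step is the lower.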